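`[Rh+2:1]<-1<-2<-3<-4(<-[n:7]5c(-c6ccs[cH:3]6)c(cnc5[NH:5]N5C(C(=CC5=O)C)=O)C(=O)OCC)(<-[c-]5(C)[c]4([c]1(C)[c]2([c]35C)C)C)[O:4]C(=[O:2])C(C)(C)C`

A pyrimidine sits on rhodium Rh1 through its ring nitrogen N7. One ring carbon beside N7 bears a thiophene, and the other bears the amine nitrogen that carries H5 and joins the nitrogen of a methyl-bearing five-membered imide ring; an ethyl ester stands on the carbon next to the thiophene. Within the thiophene, C3 is bonded to sulfur and to the carbon that joins the pyrimidine, and it carries H3.

`[Rh+2:1]<-1<-2<-3<-4(<-[n:7]5c(-c6ccs[cH:3]6)c(cnc5[NH:5]N5C(C(=CC5=O)C)=O)C(=O)OCC)(<-[c-]5(C)[c]4([c]1(C)[c]2([c]35C)C)C)[O:4]C(=[O:2])C(C)(C)C>>[Rh+2:1]1<-2<-3<-4<-5(<-[c]6([c]2(C)[c]3([c]4(C)[c-]56C)C)C)(<-[O:4]=C([OH:2])C(C)(C)C)<-[n:7]2c(ncc(c2-c2ccs[c:3]12)C(OCC)=O)[NH:5]N1C(=O)C=C(C1=O)C`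

The change drawn is a metalation of an aromatic carbon by rhodium, with the proton passed to a bound carboxylate. By the drawing, Rh1-C3 and H3-O2 form, and C3-H3 breaks. Energies and coordinates were taken from OrbMol v2, which is a neural network potential. At the start Rh1 bears pentamethylcyclopentadienyl and pivalate. The pivalate is attached through O4, and O2 is its carbonyl oxygen. At the start C3 is within reach of Rh1, a contact that is not drawn. The start is the form with one carboxylate arm free, and the cost of getting there from the chelate is left out.

The forecaster worked with a note on the starting form, the drawing and the kind of step, and with no number. It judged the cationic half-sandwich centre electrophilic enough to hold the thiophene carbon, and took the anchoring at N7 to promise a five-membered metallacycle with little strain. With C3 already touching Rh1, it reasoned that much of the geometric cost of approach was paid, leaving the barrier to the twisting of the thiophene toward the pyrimidine plane, the stretching of C3-H3 and the arrival of O2 at H3. It counted the neighbouring sulfur, the electron-releasing pivalate and the positive charge as help, and so looked for a modest barrier. It pictured a saddle point late in metal-carbon bonding, with the hydrogen about midway to O2. It also judged the step moderately downhill, the new rhodium-aryl bond and the pivalic acid kept on through O4 paying back what was broken.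

OrbMol v2 approximates ωB97M-V/def2-TZVPD, and a small network taught at that level on like steps corrected the electronic energies. The complex is a cation with one charge, treated without a counterion. Gas-phase electronic energy is meant, measured from the starting form. The computation gives an 8.6 kcal/mol barrier. The path began from one starting conformer. The guess for the barrier, 11.0 kcal/mol, ended up 2.4 kcal/mol too high. The step ends 5.1 kcal/mol below its start. For end minus start the forecast was -7.0 kcal/mol, 1.9 kcal/mol too low. The electronic energies hold no zero-point energy, while a hydrogen moves in this step.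

At the finish Rh1, C3, the thiophene carbon beside it, the pyrimidine carbon and N7 form a five-membered ring, and the pivalate has become pivalic acid, attached through O4 with the former H3 on O2. The geometry of the transfer comes next. Rh1-C3 passes from 2.54 Å through 2.22 Å at the top to 2.03 Å. The guess for Rh1-C3 at the saddle, 2.20 Å, lay 0.02 Å too short. C3-H3 goes from 1.08 Å at the outset to 1.33 Å at the top. For C3-H3 in the transition structure the guess, 1.33 Å, equals what was computed. At the top H3-O2 is 1.30 Å, at the finish 0.98 Å. The angle C3-H3-O2 is 172° at the top.

The remaining coordinates describe the frame around the moving proton. The angle N7-Rh1-C3 is 75° at the top and 76° at the finish. At the top the angle O4-Rh1-C3 comes to 98°. O4 stays on Rh1 throughout, first as a carboxylate oxygen and at the finish as the carbonyl oxygen of the acid. At the outset Rh1-O4 is 2.07 Å, at the top 2.11 Å, at the finish 2.18 Å. The contact H5···O4 reads 2.0 Å at the top, against 1.9 Å at the outset and 2.2 Å at the finish. The other steps of the cycle were left out.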